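`[C-:6]([OH:4])=[NH2+:1].CC[CH3:5]`

Let us put the bonds on the board, by label. C5-H5 breaks. C6-H5 forms. C6-C5 forms. The whole event is an insertion of one carbon atom into a bond between carbon and hydrogen.

Now the structures. One partner is `[C-:6]([OH:4])=[NH2+:1]`. Its central carbon C6 carries a hydroxyl group through O4 and is drawn with a double bond to N1, with a formal negative charge on C6 and a formal positive charge on N1. The other partner is propane, `CC[CH3:5]`, and the atoms that matter in it are a terminal carbon, C5, and one of its hydrogens, H5. The product is `CC[CH2:5][CH:6]([OH:4])[NH2:1]`. There C6 has four single bonds: to C5, to the former H5, to O4 and to N1, and the formal charges are gone. We draw the whole thing as `[C-:6]([OH:4])=[NH2+:1].CC[CH3:5]>>CC[CH2:5][CH:6]([OH:4])[NH2:1]`. The three reacting atoms C5, H5 and C6 make a ring of three at the transition state.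

What do we want to know? Where on the path does the transition state lie? Which of the changing bonds has come further there? How high is the barrier? And does the path run in a single sweep, or is there a stop on the way?

Two conventions come in as we walk along. For the bonding, charges are IAO charges and bond orders are Wiberg bond orders in the IAO basis. For the energies, barriers are counted from the complex of the two partners; unless something else is named they are given in electronic energy, in the gas phase, at B3LYP-D3(BJ)/def2-SVP.

We begin at the reactant end and look at where H5 stands between its two carbons, and at the distance from C6 to C5. The calculation gives us this starting point: 1% into the stretch of the path in which the bonds change, the electronic energy at B3LYP-D3(BJ)/def2-SVP in the gas phase stands at 6.7 kcal/mol above the complex of the two partners; C6-H5 is 1.96 Å long (bond order 0.05), C6-C5 is 2.76 Å long (0.04), C5-H5 is 1.10 Å long (0.90).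

Next we go to the top. As for its place, the transition state comes at 59% of the stretch of the path in which the bonds change. By the calculation's own measure of progress, judged by how far the bond changes have come, the transition state is late.

At that point we ask about the carbon-carbon contact against the two bonds to H5. The calculation finds that at the transition state, C6-C5 is less advanced than C6-H5. Likewise, C5-H5 is further along than C6-C5 at the transition state.

How high is this top? The calculation gives a barrier of 39.4 kcal/mol in electronic energy above the complex of the two partners at B3LYP-D3(BJ)/def2-SVP in the gas phase. On the same geometries the calculation also gives a barrier of 47.1 kcal/mol in electronic energy above the complex of the two partners at ωB97M-V/def2-TZVP//B3LYP-D3(BJ)/def2-SVP in the gas phase.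

Is there a stop anywhere? According to the calculation, the path runs in one stage.

What remains is the product end. There we look at H5 once again, now beside C6, and at what is still open between C6 and C5. In the calculation, 95% into the stretch of the path in which the bonds change, the electronic energy at B3LYP-D3(BJ)/def2-SVP in the gas phase stands at 0.0 kcal/mol above the complex of the two partners; C6-H5 is 1.10 Å long (bond order 0.93), C6-C5 is 2.06 Å long (0.79), C5-H5 is 2.41 Å long (0.00).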